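In `C[N:4]=[CH2:1].C[O:3][CH3:7]>>C[N:4]([CH2:1][O:3]C)[CH3:7]`, the bonds to be made are C7-N4 and O3-C1, and the bond to be broken is C7-O3.

In this step a carbon-nitrogen bond forms, a carbon-oxygen bond forms, a carbon-oxygen bond breaks and a carbon-nitrogen double bond becomes a single bond; the steps of its class, steps that start from two molecules, taken from a public data set and computed anew, all share this pattern of bonds between the same elements. The class takes in which changing bonds share an atom and leaves out all else in a structure; in size the members go up to 10 non-hydrogen atoms.

What are the two molecules? One is an imine: its methylene end, C1, is double-bonded to N4, and N4 carries a methyl group as its other substituent. The other is dimethyl ether: O3 stands between two methyl groups, and C7 is the carbon of one of them.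

What happens to each reacting atom? The methyl carbon C7, with its three hydrogens, is taken from O3 and placed on N4. O3, with its remaining methyl group, is now a methoxy oxygen and joins the methylene end C1, which bears two hydrogens. C1-N4 drops to a single bond. All atoms are drawn without a formal charge, in both molecules and in the product.

What do the reacting atoms form on the way? At the saddle point, C1, N4, C7 and O3 form a ring of four atoms.

What is new in the product? N4 bears three carbons, two of them methyl groups, and C1 is a methylene link that bears N4 on one side and the methoxy group on the other.

The two barriers are taken from the separated molecules; one level serves throughout, B3LYP-D3(BJ)/def2-SVP, for geometries and harmonic frequencies too; free energies are for ideal gases at 1 atm each, 298.15 K; in this class two molecules meet at the saddle point. Zero-point energy, thermal enthalpy and entropy all change on the way up; the first two changes, and minus the temperature times the third, make the electronic barrier a free energy of activation. In free energy the barrier of this step reads 80.5 kcal/mol, in electronic energy 70.2 kcal/mol: they differ by the correction, +10.3 kcal/mol. Two molecules become one unit at the saddle point, so free motion turns into vibration: the entropy term alone comes to +11.0 kcal/mol. Counted over 65 of the class's steps, the correction has a median of +12.3 kcal/mol; the middle four fifths reach from +10.7 kcal/mol to +14.0 kcal/mol; the step told here lies under that range. For a further step of the class: its electronic barrier plus 12.3 kcal/mol, margin 1.7 kcal/mol: enough in at least four of five counted steps. The rule's answer for this step is 82.5 kcal/mol, the calculated barrier 80.5 kcal/mol; they part by 2.0 kcal/mol: outside the margin.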